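Which groups sit on the reacting atoms? Take the methyl member as drawn: `FC(F)(F)[C:2]#[N+:5][O-:9].C[C:1]1=[CH:7]CCCC1=O>>C[C@@:1]12C(=O)CCC[C@@H:7]1[C:2](C(F)(F)F)=[N:5][O:9]2`. One reactant is `FC(F)(F)[C:2]#[N+:5][O-:9]`, a chain of C2, N5 and O9. C2 carries the trifluoromethyl group, N5 bears the formal plus charge and O9 the formal minus charge. The other reactant is `C[C:1]1=[CH:7]CCCC1=O`, a six-membered ring with a ketone carbonyl. C1 and C7 are joined by the double bond of that ring. C1 bears the methyl group and stands directly beside the carbonyl carbon, while C7 bears one hydrogen and stands beside a ring methylene.

What differs from member to member? The nitrile oxide is the same in all four, and the ring differs at one position alone, the group on C1. The methoxy member has `CO[C:1]1=[CH:7]CCCC1=O`, the fluoro member `O=C1CCC[CH:7]=[C:1]1F` and the chloro member `O=C1CCC[CH:7]=[C:1]1Cl`. Two members therefore hold a halogen on C1, one holds a group attached through oxygen, and one a group attached through carbon. In each of them the varied group sits directly on a reacting atom.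

Which bonds change? In every member two bonds form, C2-C7 and O9-C1, while C7-C1 drops to a single bond and C2-N5 drops from a triple to a double bond. The reacting atoms C2, N5, O9, C1 and C7 make up a ring of five atoms at the transition state. The product `C[C@:1]12[O:9][N:5]=[C:2](C(F)(F)F)[C@H:7]1CCCC2=O` holds a new five-membered ring that shares C7 and C1 with the old six-membered ring. C1 ends up bonded to O9, C7, the carbonyl carbon and the varied group.

What might the varied group do to the climb? From the structures one would expect the fluoro member to be the easiest. The forecaster reasoned that fluorine is small and that it makes the carbon bearing it willing to become tetrahedral. Chlorine should act in the same direction, but the forecaster argued that its size would cost more at the forming bond to O9 and would put it second. The methyl member should come third, since the forecaster thought that methyl offers none of the help of a halogen. The methoxy member should be the hardest of the four. The forecaster mistakenly took its oxygen lone pair to be conjugated through the double bond into the carbonyl (it in fact donates to C7 and is only cross-conjugated with the carbonyl), and reasoned that the supposed conjugation would have to be given up on the way to the transition state.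

How high are the barriers? What follows is electronic energy at ωB97M-V/def2-TZVP on geometries from B3LYP-D3(BJ)/def2-SVP in the gas phase, with each barrier counted from the separated molecules, wherever nothing else is named. The blind forecast that the barriers would rise in the order the fluoro member, the chloro member, the methyl member and the methoxy member does not hold: in rising order of the barrier in electronic energy above the separated molecules at ωB97M-V/def2-TZVP//B3LYP-D3(BJ)/def2-SVP in the gas phase: the methoxy member, 10.0 kcal/mol, and the methyl member, 10.7 kcal/mol, about the same; the fluoro member, 13.0 kcal/mol, and the chloro member, 13.2 kcal/mol, about the same. The spread comes to a range of 3.2 kcal/mol between the lowest and the highest value of the barrier in electronic energy above the separated molecules at ωB97M-V/def2-TZVP//B3LYP-D3(BJ)/def2-SVP in the gas phase in the series.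

What of the overall energy change from reactants to product? In rising order of the reaction energy in electronic energy between the separate, relaxed molecules of the two sides at ωB97M-V/def2-TZVP//B3LYP-D3(BJ)/def2-SVP in the gas phase: the fluoro member, -56.4 kcal/mol, and the methoxy member, -56.3 kcal/mol, about the same; the methyl member, -52.2 kcal/mol; the chloro member, -50.3 kcal/mol. Does the reaction energy go along with the barrier here?

Among the four members, in two of the three pairs that differ in both, the lower barrier in electronic energy above the separated molecules at ωB97M-V/def2-TZVP//B3LYP-D3(BJ)/def2-SVP in the gas phase goes with the lower reaction energy between the separate, relaxed molecules of the two sides, in the other one with the higher: the two do not go one way together; in one further pair the barrier differs though the reaction energy does not.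

Now the transition states themselves. By bond order is meant the Wiberg bond order in the IAO basis, at B3LYP-D3(BJ)/def2-SVP. The transition state is early in all four members. The two forming bonds have made 19% of their change in bond order on average at the transition state of the methoxy member, and the two forming bonds have made 24% of their change in bond order on average at the transition state of the methyl member. The two forming bonds have made 24% of their change in bond order on average at the transition state of the fluoro member, and the two forming bonds have made 25% of their change in bond order on average at the transition state of the chloro member.

How evenly do the two forming bonds share the change? In rising order of the synchronicity at the transition state: the methoxy member, 0.54; the chloro member, 0.61, and the fluoro member, 0.63, about the same; the methyl member, 0.69. Member by member, C2-C7 is further along than O9-C1 at the transition state of the methoxy member, and C2-C7 is further along than O9-C1 at the transition state of the fluoro member. At the transition state of the chloro member, O9-C1 is less advanced than C2-C7.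

Now the distances at the saddle point. For the bond to oxygen, in rising order of the length of O9-C1 at the transition state: the fluoro member, 2.53 Å, and the chloro member, 2.56 Å, and the methyl member, 2.56 Å, about the same; the methoxy member, 2.72 Å. For the bond between the two carbons, in rising order of the length of C2-C7 at the transition state: the chloro member, 2.10 Å; the fluoro member, 2.14 Å, and the methyl member, 2.17 Å, about the same; the methoxy member, 2.22 Å. Does the C2-C7 distance at the transition state go along with the barrier?

Among the four members, in every pair that differs in both, the lower barrier in electronic energy above the separated molecules at ωB97M-V/def2-TZVP//B3LYP-D3(BJ)/def2-SVP in the gas phase goes with the longer C2-C7 distance at the transition state; in one further pair the barrier differs though that distance does not.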